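A: Start with what is drawn in `C[Si](C)(C)[C@@H:1]1[C:3](=O)[CH:5]=[C:2]1OC(F)(F)F`. The reactant is a four-membered ring with a ketone and one double bond in the ring. C1 is the saturated ring carbon, and it carries a trimethylsilyl group and a hydrogen. Its neighbours are C3, the carbonyl carbon, and C2, which bears the trifluoromethoxy group. C2 is doubly bonded to C5, and C5, which carries a hydrogen, is also bonded to C3.

B: Which bonds change?

A: C3-C1 breaks, C2-C1 rises to a double bond, C5-C2 drops to a single bond and C3-C5 gains double-bond character. C3 ends as the middle carbon of a ketene, and C1 ends as an alkene carbon.

B: And the oxygen on C3, and the group on C2?

A: The oxygen stays on C3 and the trifluoromethoxy group stays on C2. Both paths start from this one reactant and share the same list of changing bonds.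

B: Then where does the fork lie?

A: In the geometry of the double bond between C1 and C2. The E-alkene path ends at `C[Si](C)(C)/[CH:1]=[C:2](\[CH:5]=[C:3]=O)OC(F)(F)F`, and the Z-alkene path ends at `C[Si](C)(C)/[CH:1]=[C:2](/[CH:5]=[C:3]=O)OC(F)(F)F`. In the E-alkene the trimethylsilyl group stands on the same side as C5 and opposite the trifluoromethoxy group. In the Z-alkene it stands beside the trifluoromethoxy group.

B: What would one expect from the structures, with no number yet?

A: The forecaster pictured the trimethylsilyl group swinging inward on the E-alkene path and outward on the Z-alkene path. It reasoned that the low-lying silicon-carbon antibonding orbital would take up density from the developing ketene orbital on the inward swing. The inward swing should also leave the group beside only the hydrogen-bearing C5. The outward swing would drive it toward the trifluoromethoxy group on C2. The forecaster expected that the E-alkene path would have the lower barrier, and it guessed a figure for the gap. The level is ωB97M-V/def2-TZVP//B3LYP-D3(BJ)/def2-SVP in the gas phase and the energies are given in electronic energy, unless something else is named; a barrier is counted from the reactant at its lowest located minimum. The blind forecast that the E-alkene path would have the lower barrier holds: the barrier in electronic energy above the reactant at its lowest located minimum at ωB97M-V/def2-TZVP//B3LYP-D3(BJ)/def2-SVP in the gas phase on the Z-alkene path, 25.3 kcal/mol, is higher than that on the E-alkene path, 22.3 kcal/mol.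

B: And the size of the gap?

A: The blind forecast of 3.0 kcal/mol for the gap by which the E-alkene path would lie below the other, both barriers taken in electronic energy above the reactant at its lowest located minimum at ωB97M-V/def2-TZVP//B3LYP-D3(BJ)/def2-SVP in the gas phase, came out exactly right, which counts as a hit.

B: Set the two paths side by side, then.

A: The E-alkene path is favoured over the Z-alkene path, of the paths computed. In the calculation, the barrier in electronic energy above the reactant at its lowest located minimum at ωB97M-V/def2-TZVP//B3LYP-D3(BJ)/def2-SVP in the gas phase of the Z-alkene path lies 3.0 kcal/mol above that of the E-alkene path.

B: What do the two saddle points look like?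

A: Bond orders are Wiberg bond orders in the IAO basis and charges are IAO charges, at B3LYP-D3(BJ)/def2-SVP. The transition state is central in both paths. The two paths are about the same in the charge on C3 and the charge on C1, all at the transition state.

B: And the two products, measured against the reactant?

A: The reaction energy in electronic energy between the separate, relaxed molecules of the two sides at ωB97M-V/def2-TZVP//B3LYP-D3(BJ)/def2-SVP in the gas phase on the E-alkene path, 0.7 kcal/mol, and that on the Z-alkene path, 0.5 kcal/mol, are about the same.

B: What about the barriers at the level that supplied the geometries?

A: There, the barrier in electronic energy above the reactant at its lowest located minimum at B3LYP-D3(BJ)/def2-SVP in the gas phase on the Z-alkene path, 21.8 kcal/mol, is higher than that on the E-alkene path, 19.7 kcal/mol.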